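Bonds to make and break in `O=C(OCC)c1[nH:5][c:6](c(cc1C(=O)c1ccc([N+](=O)[O-])cc1)C#N)=[O:7].[OH2:1]>>O=[N+](c1ccc(cc1)C(=O)c1c(C(=O)OCC)[n:5][c:6]([OH:7])c(C#N)c1)[O-].[OH2:1]`: make O7-H1 and H5-O1, break N5-H5 and H1-O1. C6-O7 falls to a single bond. The drawing shows a proton shift from a nitrogen to the oxygen of the carbonyl group beside it, with water carrying the proton.

Neighbourhood, for my own reference. The substrate's ring has six atoms. N5 and C6 are adjacent in it, and C6 carries O7. The other ring neighbour of C6 bears the cyano group; the other ring neighbour of N5 bears the ester group, and the next ring carbon holds the ketone with the nitrophenyl ring. O1 is the water oxygen, bonded to H1 on the left and to the former H5 on the right.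

Open questions: how far are H1 and H5 from O1 at the transition state? How far from O7 and N5? Which of the new bonds is the shorter there? How much of the double bond in C6-O7 is left?

The bonds to be broken measure N5-H5 at 1.03 Å in the path's first minimum and H1-O1 at 0.98 Å at the path's start. That pair then shows N5-H5 at 1.31 Å at the saddle point and H1-O1 at 1.16 Å at the saddle point. The pair that forms has O7-H1 measuring 0.99 Å at the path's product end and H5-O1 at 0.97 Å in the path's last minimum. The calculation yields an O7-H1 length of 1.28 Å at the saddle point and H5-O1 at 1.20 Å at the saddle point for those two. H5-O1 in the transition state, 1.20 Å, is shorter than O7-H1, 1.28 Å.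

A note on bond strength: the bond orders are Wiberg values, from GFN2-xTB. The forming pair comes to a bond order of 0.33 for O7-H1 at the transition state and a bond order of 0.48 for H5-O1. The breaking pair has a bond order of 0.38 for N5-H5 and a bond order of 0.50 for H1-O1. The carbon-oxygen bond of the carbonyl group shows a bond order of 1.41 for C6-O7.

Now the energy, which needs a convention: gas-phase electronic energy is meant, counted from the complex of the two partners. The source of the structures and energies is the neural network potential OrbMol v2. The potential mimics ωB97M-V/def2-TZVPD. The electronic energies were corrected by a small network taught on related steps at the potential's target DFT level. How high is the climb? The step has a 14.1 kcal/mol barrier. And where do the two sides stand against each other? The calculation returns an energy change of -0.7 kcal/mol between the path's two minima, with the products together as one complex. The start is one located arrangement of the partners, in one conformer, which need not be the lowest. Electronic energies hold no zero-point energy, and a hydrogen moves in this step.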